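The bonds to be made in `N#CC[N:5]=[N+:9]=[N-:6].Fc1c(F)c(F)c(C[C:1]#[CH:8])c(F)c1F>>N#CC[n:5]1[n:9][n:6][cH:8][c:1]1Cc1c(F)c(F)c(F)c(F)c1F` are N5-C1 and N6-C8, and no bond is drawn as broken. As drawn, from left to right, this step is a 1,3-dipolar cycloaddition of an azide to an alkyne.

In the azide, N5 carries the methylene that holds the cyano group, N9 is the central nitrogen with the formal positive charge, and N6 is the far end with the formal negative charge. In the alkyne, C8 is the end carbon and carries a hydrogen, while C1 carries the methylene that leads to a benzene ring with five fluorine atoms. N5 pairs with C1 and N6 pairs with C8, so the two substituents end up on the neighbouring ring atoms N5 and C1. The product holds a five-membered ring of three nitrogen atoms and two carbon atoms.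

The saddle point of this step and the minima on both sides were optimised at B3LYP-D3(BJ)/def2-SVP, and PBE0-D3(BJ)/def2-SVP and ωB97X-D/def2-SVP enter as single points on those structures. Three questions are open. How high is the barrier at the level of the optimisation? What do the two single-point levels give for the same saddle point? And what reaction energy does each of the three levels give?

Unless something else is named, an energy here is an electronic energy at B3LYP-D3(BJ)/def2-SVP in the gas phase and a barrier is counted from the separated molecules. The optimised saddle point has a barrier that comes to 8.1 kcal/mol in electronic energy above the separated molecules at B3LYP-D3(BJ)/def2-SVP in the gas phase. The next single point, on the same structures, returns a barrier that comes to 8.7 kcal/mol in electronic energy above the separated molecules at PBE0-D3(BJ)/def2-SVP//B3LYP-D3(BJ)/def2-SVP in the gas phase. The remaining single point returns a barrier that comes to 12.6 kcal/mol in electronic energy above the separated molecules at ωB97X-D/def2-SVP//B3LYP-D3(BJ)/def2-SVP in the gas phase.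

Now the two ends of the path. The optimised minima give a reaction energy that comes to -78.2 kcal/mol in electronic energy between the separate, relaxed molecules of the two sides at B3LYP-D3(BJ)/def2-SVP in the gas phase. The next single points return a reaction energy that comes to -86.9 kcal/mol in electronic energy between the separate, relaxed molecules of the two sides at PBE0-D3(BJ)/def2-SVP//B3LYP-D3(BJ)/def2-SVP in the gas phase. The remaining set returns a reaction energy that comes to -84.7 kcal/mol in electronic energy between the separate, relaxed molecules of the two sides at ωB97X-D/def2-SVP//B3LYP-D3(BJ)/def2-SVP in the gas phase.

What remains is the barrier at each single-point level, set against the level of the optimisation, in the same order. In the calculation, from B3LYP-D3(BJ)/def2-SVP to PBE0-D3(BJ)/def2-SVP//B3LYP-D3(BJ)/def2-SVP the barrier, counted from the separated molecules, moves by 0.6 kcal/mol: the two values count as about the same; both barriers are in electronic energy in the gas phase. For the remaining level, from B3LYP-D3(BJ)/def2-SVP to ωB97X-D/def2-SVP//B3LYP-D3(BJ)/def2-SVP the barrier, counted from the separated molecules, rises by 4.5 kcal/mol; both barriers are in electronic energy in the gas phase. Outside that comparison, ωB97M-V/def2-TZVP, which benchmarks usually find more accurate, gives this step a barrier of 15.8 kcal/mol and a reaction energy of -76.0 kcal/mol on the same geometries.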